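Two molecules meet in `CC[N:6]=[N+:7]=[N-:9].CCO[C:3](C)=[CH2:8]>>CCO[C@@:3]1(C)[N:9]=[N:7][N:6](CC)[CH2:8]1`. The azide `CC[N:6]=[N+:7]=[N-:9]` carries an ethyl group on N6. N7 stands in the middle of the chain, and N9 at its end bears no group. In the alkene `[CH2:8]=[C:3](C)OCC`, C3 carries a methyl group and an ethoxy group, and C8 is a methylene end. N6-C8 and N9-C3 are the two bonds that form. N6-N7 and C8-C3 each drop to a single bond. The product `CCO[C@]1(C)CN(CC)N=N1` holds a five-membered ring with a nitrogen-nitrogen double bond.

The step drawn here, read from left to right, is a 1,3-dipolar cycloaddition of an azide to an alkene.

What could be foreseen from these structures? The forecaster reasoned that the azide must bend and that the alkene must pyramidalize. It mistakenly expected the ethoxy group to raise the filled-orbital energy only a little, whereas such a pi donor on an alkene raises that energy markedly. It expected a further cost as N9 approached a carbon already carrying a methyl and an ethoxy group. The forecaster guessed a barrier somewhat above those of plain alkyl azides with terminal alkenes. For the far end of the step, the forecaster expected a clear release of energy of limited size. It reasoned that the azide pi system should be fairly stable and that the five-membered ring should cost little.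

How high is the saddle point? Throughout, unless the sentence names something else, read every energy as electronic energy at ωB97M-V/def2-TZVP on geometries from B3LYP-D3(BJ)/def2-SVP in the gas phase and every barrier as measured from the separated molecules. The calculation arrives at a 26.1 kcal/mol barrier above the separated molecules, in electronic energy at ωB97M-V/def2-TZVP//B3LYP-D3(BJ)/def2-SVP in the gas phase. The blind forecast of 20.0 kcal/mol for the barrier in electronic energy above the separated molecules at ωB97M-V/def2-TZVP//B3LYP-D3(BJ)/def2-SVP in the gas phase was 6.1 kcal/mol too low.

From where is that climb counted? The separated molecules are one zero. The two partners also form a complex at the reactant end of the path, and that minimum is a second zero. The second zero comes with a 27.4 kcal/mol barrier above the complex of the two partners, in electronic energy at ωB97M-V/def2-TZVP//B3LYP-D3(BJ)/def2-SVP in the gas phase.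

How far apart do the two zeros lie at the level of the geometries? Counted from the complex of the two partners the barrier in electronic energy at B3LYP-D3(BJ)/def2-SVP in the gas phase is 4.4 kcal/mol higher than counted from the separated molecules. The depth of the complex is no sharp number here: in a double-zeta basis close partners borrow each other's basis functions, and that lowers both the complex and the transition state by a few kcal/mol against the separated molecules.

What does the level alone do to the saddle point? Keeping the structures of the saddle point and of the minima on both sides as B3LYP-D3(BJ)/def2-SVP gave them, the barrier in electronic energy above the separated molecules in the gas phase is 19.6 kcal/mol at B3LYP-D3(BJ)/def2-SVP, 26.0 kcal/mol at B3LYP/6-31G(d), 23.9 kcal/mol at B3LYP-D3(BJ)/def2-TZVP, 22.9 kcal/mol at M06-2X/6-31G(d) and 26.1 kcal/mol at ωB97M-V/def2-TZVP. Shift by shift, going from B3LYP-D3(BJ)/def2-SVP to B3LYP/6-31G(d)//B3LYP-D3(BJ)/def2-SVP, in electronic energy in the gas phase, raises the barrier, counted from the separated molecules, by 6.4 kcal/mol. Next, going from B3LYP-D3(BJ)/def2-SVP to B3LYP-D3(BJ)/def2-TZVP//B3LYP-D3(BJ)/def2-SVP, in electronic energy in the gas phase, raises the barrier, counted from the separated molecules, by 4.3 kcal/mol. Finally, going from B3LYP-D3(BJ)/def2-SVP to M06-2X/6-31G(d)//B3LYP-D3(BJ)/def2-SVP, in electronic energy in the gas phase, raises the barrier, counted from the separated molecules, by 3.3 kcal/mol.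

Where does the step lead? The path has a reaction energy that comes to -26.9 kcal/mol between the minima at the two ends of the path, in electronic energy at ωB97M-V/def2-TZVP//B3LYP-D3(BJ)/def2-SVP in the gas phase. The geometries' own level has a reaction energy that comes to -20.7 kcal/mol between the minima at the two ends of the path, in electronic energy at B3LYP-D3(BJ)/def2-SVP in the gas phase. The two sides have a reaction energy that comes to -28.2 kcal/mol between the separate, relaxed molecules of the two sides, in electronic energy at ωB97M-V/def2-TZVP//B3LYP-D3(BJ)/def2-SVP in the gas phase. The blind forecast of -30.0 kcal/mol for the reaction energy in electronic energy between the separate, relaxed molecules of the two sides at ωB97M-V/def2-TZVP//B3LYP-D3(BJ)/def2-SVP in the gas phase was 1.8 kcal/mol too low, which counts as a hit.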